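Two bonds have to be made and two broken in `N[NH:1][CH:7]=O.[H]/N=[CH:4]\N>>[H]/N=[C:4](\N)[CH:7]=O.N[NH2:1]`: C7-C4 forms, N1-H4 forms, C4-H4 breaks and N1-C7 breaks. In this step a carbon-carbon bond forms, a hydrogen-nitrogen bond forms, a carbon-hydrogen bond breaks and a carbon-nitrogen bond breaks; the steps of its class, steps that start from two molecules, taken from a public data set and computed anew, all share this pattern of bonds between the same elements. In the steps of one class the same bonds change and the same ones share an atom; the members have at most 10 non-hydrogen atoms. One molecule, `N[NH:1][CH:7]=O`, is formylhydrazine: N1 bears one hydrogen, the terminal amino group and the formyl carbon C7, and C7 bears its own hydrogen and a doubly bonded oxygen. The other molecule, `[H]/N=[CH:4]\N`, is formamidine: C4 stands between an imino nitrogen and an amino nitrogen, and its third substituent is the hydrogen H4. Neither molecule carries a formal charge, and neither contains a ring. The hydrogen H4 passes from the carbon C4 to the nitrogen N1, and the formyl carbon C7 passes from N1 to C4. At the saddle point the reacting atoms C7, C4, H4 and N1 form a ring of four atoms. The products are `[H]/N=[C:4](\N)[CH:7]=O`, in which C4 now bears the formyl carbon C7 in place of H4, and hydrazine, `N[NH2:1]`, in which N1 now bears the former H4 in place of C7. Electronic energies in the gas phase, barriers from the separated molecules; both levels on geometries from B3LYP-D3(BJ)/def2-SVP. The barrier of this step: 67.1 kcal/mol at M06-2X/def2-TZVP; 65.9 kcal/mol at ωB97M-V/def2-TZVP; the move, -1.2 kcal/mol. For that change the class's median is 0.0 kcal/mol over 130 steps computed alike; eight of ten lie between -0.9 kcal/mol and +0.5 kcal/mol; this step lies under the lower end of that span. In the median the class hardly moves, by 0.0 kcal/mol: what matters is the allowance; what carries over to a next step computed alike is the barrier at M06-2X/def2-TZVP plus the class's median, with an allowance of 0.9 kcal/mol, as an estimate of the barrier at ωB97M-V/def2-TZVP: in the class itself that held for eight of ten or more of the steps. Left as it stands, this step's 67.1 kcal/mol at M06-2X/def2-TZVP lies 1.2 kcal/mol from its barrier at ωB97M-V/def2-TZVP; the class's median added gives a sum of 67.1 kcal/mol, 1.2 kcal/mol away: outside the allowance. The 130 steps counted include this step.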